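A: Everything starts from the drawn structures: `CO[C:6](=[CH2:3])[O:9][CH2:1][C:4](c1ccccc1)=[CH2:2]>>CO[C:6]([CH2:3][CH2:2][C:4](c1ccccc1)=[CH2:1])=[O:9]`. At first sight the forecaster reasoned that the methoxy group on C6 would push density toward C3 and make the transition state looser.

B: Hold that thought for a moment. What can be read straight off the drawing?

A: C6 carries the methoxy group, is doubly bonded to C3 and is singly bonded to O9. O9 is joined to C1, and C1 is joined to C4. C4 carries the phenyl group and a double bond to C2. The step drawn here, read from left to right, is a Claisen-type [3,3]-sigmatropic rearrangement of an allyl vinyl or allyl aryl ether, sulfide or amine.

B: Which bonds have to change?

A: C3-C2 forms and O9-C1 breaks. C6-O9 rises to a double bond, and so does C1-C4. C3-C6 drops to a single bond, and so does C4-C2. At the transition state the reacting atoms form a ring of six atoms. They lie roughly as in the boat form of cyclohexane, in place of its chair form.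

B: What was the phenyl group supposed to do?

A: The forecaster argued that the phenyl group on C4 should lower the barrier modestly because it would stay conjugated with a double bond at both ends of the step.

B: And the boat?

A: The forecaster pictured the two fragments as eclipsed in the boat form. It reasoned that the developing p orbitals would overlap less well, so the barrier should be higher than in a staggered arrangement and the forming bond a little longer.

B: Where did all of that land?

A: The forecaster concluded that the transition state would be central, neither clearly early nor late. It guessed one figure for the barrier and one distance for each of C3-C2 and O9-C1.

B: Now the calculation. How high is the climb?

A: To fix the terms, here the level is B3LYP-D3(BJ)/def2-SVP in the gas phase, energies are told in electronic energy with zero-point energy and a barrier is measured from the minimum at the reactant end of the path, save where something else is named. The two ends of the path are separated by a reaction energy of -35.4 kcal/mol in electronic energy with zero-point energy between the minima at the two ends of the path at B3LYP-D3(BJ)/def2-SVP in the gas phase. For the climb the calculation gives a barrier that comes to 19.3 kcal/mol in electronic energy with zero-point energy above the minimum at the reactant end of the path at B3LYP-D3(BJ)/def2-SVP in the gas phase. The blind forecast of 28.0 kcal/mol for the barrier in electronic energy with zero-point energy above the minimum at the reactant end of the path at B3LYP-D3(BJ)/def2-SVP in the gas phase proved 8.7 kcal/mol too high.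

B: What does the saddle point look like?

A: It has a single imaginary frequency of 492i cm-1, and the path runs in one stage. The bond being made stands at a C3-C2 distance of 2.49 Å at the transition state, and the finished bond comes to a C3-C2 distance of 1.54 Å at the product end of the path. The blind forecast of 2.35 Å for C3-C2 at the transition state proved 0.14 Å too short, which counts as a hit.

B: And the bond being broken?

A: The reactant has an O9-C1 distance of 1.42 Å at the reactant end of the path, and the optimised saddle point has an O9-C1 distance of 1.84 Å at the transition state. The forecast of 2.02 Å for O9-C1 proved 0.18 Å too long.

B: Which of the two bonds moves in the imaginary mode?

A: C3-C2 makes up 30% of the stretching of the two forming and breaking bonds in the imaginary mode, and O9-C1 makes up 70% of the stretching of the two forming and breaking bonds in the imaginary mode.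

B: What happens to the charges on the atoms of the breaking bond?

A: For the numbers here, charges are IAO charges and bond orders are Wiberg bond orders in the IAO basis. The calculation places -0.35 e on O9 at the reactant end of the path and -0.44 e on O9 at the transition state. Its partner C1 has -0.04 e on C1 at the reactant end of the path and -0.10 e on C1 at the transition state.

B: How far have the bonds come at the saddle point?

A: The two main bonds show a C3-C2 bond order of 0.26 and an O9-C1 bond order of 0.50. Around the ring stand a C6-O9 bond order of 1.31 and a C1-C4 bond order of 1.28. The remaining two show a C3-C6 bond order of 1.48 and a C4-C2 bond order of 1.55. C3-C2 has made 26% of its change in bond order, and O9-C1 has made 47% of its change in bond order. On average the two forming and breaking bonds stand at 37% of their change in bond order. The structure has a synchronicity of 0.72 at the transition state.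

B: So what is the verdict on its position?

A: The blind forecast that the transition state would be central does not hold: this is an early transition state.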